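The reaction `C/[N+:4]([CH2-:3])=[CH:5]\C#N.N#CC[CH:1]=[CH2:7]>>C[N:4]1[CH2:3][C@@H:1](CC#N)[CH2:7][C@@H:5]1C#N` asks for two new bonds, C5-C7 and C3-C1, and no bond as drawn has to break. Each new bond runs from one reactant to the other, so a ring closes. The three-atom reactant `C/[N+:4]([CH2-:3])=[CH:5]\C#N` offers a chain of C3, N4 and C5. C3 is a methylene end with a formal negative charge. N4 carries a formal positive charge and a methyl group. C5, at the other end of the chain, holds one hydrogen and a cyano group. The second reactant `N#CC[CH:1]=[CH2:7]` offers its carbon-carbon double bond, C7-C1. C7 is the terminal methylene, with two hydrogens, and C1 holds one hydrogen and a cyanomethyl group. That cyano group is separated from C1 by one methylene and stays outside the ring. The labels fix the pairing: the methylene end C3 goes to the substituted alkene carbon C1, and C5, with its cyano group, goes to the terminal carbon C7. C7-C1 and N4-C5 each drop to a single bond. The product `C[N:4]1[CH2:3][C@@H:1](CC#N)[CH2:7][C@@H:5]1C#N` is a five-membered ring with no formal charges left. Going round it one meets N4, C3, C1, C7 and C5, and C5 is bonded back to N4. The substituted ring carbons C1 and C5 are both bonded to C7, and the methyl group stays on N4. C1 and C5 are the two stereocentres as drawn, each with a hydrogen, a substituent and two ring neighbours. No bond of either cyano group stands among those that change. In the calculation, C5-C7 and C3-C1 form in the same step, through a transition state of exo shape.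

No structure was relaxed in a solvent: each number there rests on single points at the gas-phase geometries and is set against the gas phase; energies are electronic, at B3LYP-D3(BJ)/def2-SVP, the barrier counted from the complex of the two partners; 0.5 kcal/mol or less counts as about the same. The calculation gives this step a barrier of 4.8 kcal/mol in the gas phase. In the conductor-like model acetonitrile raises the barrier by 1.1 kcal/mol and toluene raises it by 0.5 kcal/mol: the second counts as about the same as in the gas phase. In SMD acetonitrile raises the barrier by 1.2 kcal/mol and toluene raises it by 0.6 kcal/mol. Which of the two continuum models is used, the conductor-like one or SMD, moves the barrier by no more than 0.5 kcal/mol for either solvent. Charges are IAO charges. The labelled atoms are C1 and C7 of the alkene and C3, N4 and C5 of the three-atom chain, and at them C5-C7 and C3-C1 form and C7-C1 and N4-C5 each drop to a single bond. The labelled atoms bear 0.14 e less charge, whatever its sign, at the transition state than at the reactant end of the path. Of every 100 steps computed alike whose labelled atoms bear over 0.10 e less charge, signs aside, at the transition state, acetonitrile in the conductor-like model lowers the barrier in 31, leaves it about the same in 36 and raises it in 33: this step is one of the 33 with the higher barrier; in SMD acetonitrile raises this step's barrier.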